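`FC(F)(F)[C:6]#[N+:3][O-:7].CSC1=CC(=O)[CH:8]=[CH:9]C1=O`

Note to self: start from the drawing. In the left partner the trifluoromethyl group sits on C6, C6 is bound to N3, and N3 carries O7. The other partner is a six-membered ring with two ring carbonyl groups and a methylthio group. C8 and C9 are the two hydrogen-bearing carbons of its unsubstituted double bond, and each of them stands next to a carbonyl carbon. The methylthio group sits on the other ring double bond.

The whole step as drawn: `FC(F)(F)[C:6]#[N+:3][O-:7].CSC1=CC(=O)[CH:8]=[CH:9]C1=O>>CSC1=CC(=O)[C@H:8]2[O:7][N:3]=[C:6](C(F)(F)F)[C@H:9]2C1=O`

The step drawn here, read from left to right, is a 1,3-dipolar cycloaddition of a nitrile oxide to an alkene.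

Two bonds form: C6-C9 and O7-C8. C8-C9 drops to a single bond, and N3-C6 drops from a triple to a double bond. The product has a new five-membered ring of O7, N3, C6, C9 and C8, fused to the old six-membered one.

Before any number, what would one expect from these structures? The forecaster reasoned that the trifluoromethyl group would pull electron density from the dipole. It thought this would slightly weaken the normal interaction with an already electron-poor alkene and make the dipole's distortion cheaper. The forecaster judged nitrile oxides in general to be flexible dipoles. The unsubstituted double bond between the two carbonyl groups should offer an open and reactive site. The methylthio group should play no direct role. The barrier should come out somewhat under that of a simple alkene. For the overall energy, the forecaster reasoned that turning a carbon-carbon pi bond and the carbon-nitrogen pi bond into two new bonds would be strongly downhill. It expected the lost cross-conjugation of the ring to offset part of that gain. The net should still be strongly downhill.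

Now the numbers, and first the convention: unless something else is named, an energy here is an electronic energy at ωB97M-V/def2-TZVP on geometries from B3LYP-D3(BJ)/def2-SVP in the gas phase and a barrier is counted from the separated molecules. The climb to the saddle point comes out as a barrier of 10.3 kcal/mol in electronic energy above the separated molecules at ωB97M-V/def2-TZVP//B3LYP-D3(BJ)/def2-SVP in the gas phase. On the height: the blind forecast of 11.0 kcal/mol for the barrier in electronic energy above the separated molecules at ωB97M-V/def2-TZVP//B3LYP-D3(BJ)/def2-SVP in the gas phase proved 0.7 kcal/mol too high, which counts as a hit.

That count starts from the separated molecules. The two partners also form a complex at the reactant end of the path. Take the complex as the start and the same saddle point has a barrier of 15.2 kcal/mol in electronic energy above the complex of the two partners at ωB97M-V/def2-TZVP//B3LYP-D3(BJ)/def2-SVP in the gas phase. The gap between the two zeros can be read at the geometry's own level too. Counted from the complex of the two partners the barrier in electronic energy at B3LYP-D3(BJ)/def2-SVP in the gas phase is 6.9 kcal/mol higher than counted from the separated molecules. The depth of the complex is no sharp number here: in a double-zeta basis close partners borrow each other's basis functions, and that lowers both the complex and the transition state by a few kcal/mol against the separated molecules.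

Next comes the level of theory, with the geometries held fixed. The barrier in electronic energy above the separated molecules in the gas phase, always with the saddle point and the minima on both sides as optimised at B3LYP-D3(BJ)/def2-SVP, comes to 5.5 kcal/mol at B3LYP-D3(BJ)/def2-SVP, 9.3 kcal/mol at B3LYP-D3(BJ)/def2-TZVP, 8.9 kcal/mol at M06-2X/6-31G(d), 13.0 kcal/mol at ωB97X-D/def2-TZVP and 10.3 kcal/mol at ωB97M-V/def2-TZVP. Each of these can be held against the geometry's own level. The first shift to note: going from B3LYP-D3(BJ)/def2-SVP to B3LYP-D3(BJ)/def2-TZVP//B3LYP-D3(BJ)/def2-SVP, in electronic energy in the gas phase, raises the barrier, counted from the separated molecules, by 3.8 kcal/mol. Another: going from B3LYP-D3(BJ)/def2-SVP to M06-2X/6-31G(d)//B3LYP-D3(BJ)/def2-SVP, in electronic energy in the gas phase, raises the barrier, counted from the separated molecules, by 3.4 kcal/mol. A third: going from B3LYP-D3(BJ)/def2-SVP to ωB97X-D/def2-TZVP//B3LYP-D3(BJ)/def2-SVP, in electronic energy in the gas phase, raises the barrier, counted from the separated molecules, by 7.5 kcal/mol.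

Last, where the step leads. The path shows a reaction energy that comes to -40.9 kcal/mol in electronic energy between the minima at the two ends of the path at ωB97M-V/def2-TZVP//B3LYP-D3(BJ)/def2-SVP in the gas phase. The same path shows a reaction energy that comes to -31.6 kcal/mol in electronic energy between the minima at the two ends of the path at B3LYP-D3(BJ)/def2-SVP in the gas phase. The step shows a reaction energy that comes to -45.8 kcal/mol in electronic energy between the separate, relaxed molecules of the two sides at ωB97M-V/def2-TZVP//B3LYP-D3(BJ)/def2-SVP in the gas phase. The blind forecast of -42.0 kcal/mol for the reaction energy in electronic energy between the separate, relaxed molecules of the two sides at ωB97M-V/def2-TZVP//B3LYP-D3(BJ)/def2-SVP in the gas phase proved 3.8 kcal/mol too high.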